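Start with the bonds that have to be made in `C=CC[N:6]=[N+:9]=[N-:2].COC(=O)OC[C:1]#[CH:4]>>C=CC[n:6]1[n:9][n:2][c:1](COC(=O)OC)[cH:4]1`: N6-C4 forms and N2-C1 forms. Nothing in the drawing breaks outright. Which atoms are these? N6 is the azide nitrogen that carries the allyl group, and N2 is the terminal nitrogen at the other end of the azide. C4 is the alkyne carbon with the hydrogen, and C1 is the alkyne carbon that carries the methylene of the carbonate side chain. What do you find on the right of the arrow? A five-membered ring of three nitrogens and two carbons. N9 stands between N6 and N2 in that ring.

The step drawn here, read from left to right, is a 1,3-dipolar cycloaddition of an azide to an alkyne.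

The saddle point and the minima on both sides were optimised at B3LYP-D3(BJ)/def2-SVP, and every other level in this case is a single point on those geometries. So you have two questions to carry along. How high is the barrier at each level, and how far apart do the numbers lie?

The setting, unless another is named: electronic energy, B3LYP-D3(BJ)/def2-SVP, the gas phase; a barrier is measured from the separated molecules. What does the saddle point cost? The calculation finds a barrier above the separated molecules, in electronic energy at B3LYP-D3(BJ)/def2-SVP in the gas phase that comes to 11.1 kcal/mol. And the whole step, from one side of the arrow to the other? It comes out with a -79.7 kcal/mol reaction energy between the separate, relaxed molecules of the two sides, in electronic energy at B3LYP-D3(BJ)/def2-SVP in the gas phase.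

Now take the level whose name differs in the basis set alone. There you read a barrier above the separated molecules, in electronic energy at B3LYP-D3(BJ)/6-31G(d)//B3LYP-D3(BJ)/def2-SVP in the gas phase that comes to 10.4 kcal/mol. For the whole step, the computed figure is a -80.8 kcal/mol reaction energy between the separate, relaxed molecules of the two sides, in electronic energy at B3LYP-D3(BJ)/6-31G(d)//B3LYP-D3(BJ)/def2-SVP in the gas phase. How does that barrier stand against the first one? In electronic energy in the gas phase, the change from B3LYP-D3(BJ)/def2-SVP to B3LYP-D3(BJ)/6-31G(d)//B3LYP-D3(BJ)/def2-SVP moves the barrier, counted from the separated molecules, by 0.7 kcal/mol, which counts as about the same.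

Which level remains? The one with another functional and another basis set at once. Here the saddle point carries a barrier above the separated molecules, in electronic energy at ωB97X-D/6-311+G(d,p)//B3LYP-D3(BJ)/def2-SVP in the gas phase that comes to 17.1 kcal/mol. The two sides of the arrow are then separated by a -80.3 kcal/mol reaction energy between the separate, relaxed molecules of the two sides, in electronic energy at ωB97X-D/6-311+G(d,p)//B3LYP-D3(BJ)/def2-SVP in the gas phase. And the shift for this last level? In electronic energy in the gas phase, the change from B3LYP-D3(BJ)/def2-SVP to ωB97X-D/6-311+G(d,p)//B3LYP-D3(BJ)/def2-SVP raises the barrier, counted from the separated molecules, by 6.0 kcal/mol.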